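`C[Si](C)(C)[N:6]=[N+:3]=[N-:4].C[C:7](C)=[CH2:8]`

What can be read off the drawings before any number is asked for? The azide `C[Si](C)(C)[N:6]=[N+:3]=[N-:4]` carries a trimethylsilyl group on N6, and N3 and N4 continue the chain. The alkene has a bare methylene end at C8, while C7 bears one methyl group and one further group. In the methyl member, `[CH2:8]=[C:7](C)C`, that further group is a second methyl; in the cyano member, `[CH2:8]=[C:7](C)C#N`, it is a cyano group. The varied group thus sits directly on an atom that gets a new bond. N6-C7 forms and N4-C8 forms, and a ring of five atoms results, as in `C[Si](C)(C)[N:6]=[N+:3]=[N-:4].C[C:7](C)=[CH2:8]>>C[Si](C)(C)[N:6]1[N:3]=[N:4][CH2:8][C:7]1(C)C`.

What would one say from the structures alone? The forecaster reasoned that the two groups should take up comparable room, so that the difference should be electronic. It mistakenly thought that the filled orbital of the azide should lie mainly on N4, whereas in an azide that orbital is larger on the substituted nitrogen, here N6. The forecaster argued that the cyano group would bring down the empty orbital of the alkene and would weight it toward C8. It reasoned that the methyl group would leave that empty orbital high and would weaken the main interaction. The forecaster expected some added cost of distorting the conjugated alkene, but it expected the orbital gain to outweigh this. The cyano member should then have the lower barrier.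

An energy is now needed, and its convention comes along: what follows is electronic energy at ωB97M-V/def2-TZVP on geometries from B3LYP-D3(BJ)/def2-SVP in the gas phase wherever nothing else is named, with each barrier counted from the separated molecules. On the order of the two members, the blind forecast that the cyano member would have the lower barrier holds: the barrier in electronic energy above the separated molecules at ωB97M-V/def2-TZVP//B3LYP-D3(BJ)/def2-SVP in the gas phase for the cyano member, 20.8 kcal/mol, is lower than that for the methyl member, 24.1 kcal/mol. How wide is the gap? By the computed energies, the barrier in electronic energy above the separated molecules at ωB97M-V/def2-TZVP//B3LYP-D3(BJ)/def2-SVP in the gas phase of the cyano member lies 3.3 kcal/mol below that of the methyl member. As to its size, the blind forecast of 3.0 kcal/mol for the gap by which the cyano member would lie below the other, both barriers taken in electronic energy above the separated molecules at ωB97M-V/def2-TZVP//B3LYP-D3(BJ)/def2-SVP in the gas phase, came out 0.3 kcal/mol too small, which counts as a hit.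

What has to be known about the two transition states? A definition is due: by bond order is meant the Wiberg bond order in the IAO basis, by charge the IAO charge, at B3LYP-D3(BJ)/def2-SVP. In the optimised saddle points, the two members are about the same in the mean share of their change in bond order that the two forming bonds have made and the charge on N4, all at the transition state. The varied group stands on C7. There the charge on C7 at the transition state of the cyano member, 0.00 e, is more negative than that at the transition state of the methyl member, 0.08 e. Its neighbour in the alkene is C8, where the charge on C8 at the transition state of the cyano member, -0.26 e, is more positive than that at the transition state of the methyl member, -0.30 e. The partner of C7 in the new bond is N6, and the charge on N6 at the transition state of the cyano member, -0.42 e, is more positive than that at the transition state of the methyl member, -0.47 e. Where does each step end? The calculation finds that the reaction energy in electronic energy between the separate, relaxed molecules of the two sides at ωB97M-V/def2-TZVP//B3LYP-D3(BJ)/def2-SVP in the gas phase for the methyl member, -23.3 kcal/mol, is lower than that for the cyano member, -21.0 kcal/mol. Which charge goes along with the barrier in this pair?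

In this pair the lower barrier in electronic energy above the separated molecules at ωB97M-V/def2-TZVP//B3LYP-D3(BJ)/def2-SVP in the gas phase goes with the less negative charge on N6 at the transition state.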